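Which bonds have to be made and broken, and between which labelled atoms, in `COc1ccc([C:4]#[N+:8][CH2-:5])cc1.FC(F)C[C:6]#[CH:7]>>COc1ccc([C:4]2=[N:8][CH2:5][CH:7]=[C:6]2CC(F)F)cc1`?

The step drawn here, read from left to right, is a 1,3-dipolar cycloaddition of a nitrile ylide to an alkyne.

C4-C6 forms and C5-C7 forms, and no bond breaks in the drawing. C6-C7 drops to a double bond. The two new bonds close a ring of five atoms: C4, C6, C7, C5 and N8.

What does the nitrile ylide `[CH2-:5][N+:8]#[C:4]c1ccc(OC)cc1` bring to those bonds? Its reacting chain of three atoms runs from C4 through N8 to C5. C4 is drawn triply bonded to N8, which bears the formal positive charge, and C5 is a methylene end with the formal negative charge. C4 carries a phenyl ring with a methoxy group in the para position. In the product, C4 and N8 are drawn with a double bond between them.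

What does the alkyne `[CH:7]#[C:6]CC(F)F` bring? It is a terminal alkyne: C7 carries one hydrogen, and C6 carries a difluoroethyl group.

Which end meets which? The methylene end C5 meets the hydrogen-bearing C7, and the aryl-bearing C4 meets C6. In the product `COc1ccc([C:4]2=[N:8][CH2:5][CH:7]=[C:6]2CC(F)F)cc1`, the aryl group and the difluoroethyl group therefore stand on neighbouring ring carbons, C4 and C6.

The geometries are those optimised in the gas phase, and a solvent model enters by single-point energies on them; barriers are told in electronic energy, at B3LYP-D3(BJ)/def2-SVP; as its zero a barrier has the separated molecules.

In the gas phase this step's barrier is 4.6 kcal/mol; in a conductor-like polarizable continuum model of toluene it is 5.6 kcal/mol; the shift with the change of medium is +1.0 kcal/mol.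

Among the steps counted for the class, 305 in all, this change of medium moves the barrier by +1.0 kcal/mol in the median; +0.6 kcal/mol to +1.4 kcal/mol covers eight of ten steps; this step is one of the counted; it lies within that span.

For a further step that belongs to this class, to get the barrier in the conductor-like model of toluene, add 1.0 kcal/mol to the one in the gas phase; the margin that goes with the estimate is 0.4 kcal/mol, the span's greatest distance from the median; the margin is as wide as the shift scatters in the class and says nothing of a model's accuracy.

For the step at hand, 4.6 kcal/mol plus 1.0 kcal/mol gives 5.6 kcal/mol, the very value computed in the conductor-like model of toluene, to the tenth; the barrier in the gas phase, left as it is, lies 1.0 kcal/mol from the value computed in the conductor-like model of toluene.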